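`Cl[C:5]#[N+:9][O-:1].C[C:3](C)=[CH:4]Cl`

The bonds that change in this cycloaddition lie in a ring of five reacting atoms: O1, N9 and C5 from the chlorinated nitrile oxide `Cl[C:5]#[N+:9][O-:1]`, and C3 and C4 from the chloroalkene `C[C:3](C)=[CH:4]Cl`. In the three-atom partner, O1 carries the formal negative charge, N9 the positive one, and C5 bears a chlorine atom. In the alkene, C3 carries the two methyl groups and C4 carries a hydrogen and a chlorine. The product `C[C:3]1(C)[C:5](Cl)=[N:9][O:1][C@H:4]1Cl` is a five-membered heterocycle in which the dimethyl carbon is attached to the chlorinated imine carbon and the oxygen is attached to the carbon that holds hydrogen and chlorine.

Read from the drawn structures, two bonds form: C5-C3 forms between the two carbon ends, and O1-C4 forms between the oxygen and the chlorinated alkene carbon. The C5-N9 triple bond drops to a double bond, and the C3-C4 double bond drops to a single bond. The structures leave three matters open. Where on the path does the transition state lie? How high is it? And do the two new bonds close together, or one after the other?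

Two conventions are needed to follow the path. For the bonding, the bond orders are of Wiberg's kind, in the IAO basis. For the energetics, energies are given in electronic energy at B3LYP-D3(BJ)/def2-SVP in the gas phase, unless something else is named, and a barrier is counted from the complex of the two partners.

The position of the saddle point is taken up at the outset: the transition state comes at 25% of the stretch of the path in which the bonds change. The computed height of this point is a 13.5 kcal/mol barrier in electronic energy above the complex of the two partners at B3LYP-D3(BJ)/def2-SVP in the gas phase. A single-point evaluation on the same geometry gives a 17.0 kcal/mol barrier in electronic energy above the complex of the two partners at ωB97M-V/def2-TZVP//B3LYP-D3(BJ)/def2-SVP in the gas phase. These two values are what the calculation offers for the height; the remaining discussion stays with the path's own energies.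

Beyond the saddle point, the thing to look at is the pair of contacts at the two ends of the alkene, the carbon-carbon contact at the dimethyl end and the oxygen-carbon contact at the chlorinated end. Around the middle of the stretch, at 51% of the stretch of the path in which the bonds change the electronic energy at B3LYP-D3(BJ)/def2-SVP in the gas phase is 3.8 kcal/mol above the complex of the two partners, with C5-C3 at 1.90 Å (bond order 0.65), O1-C4 at 2.18 Å (0.46).

What remains is the product end, where the ring of the heterocycle is closing and both contacts can be read against ordinary single-bond values by the reader. In the calculation, at 98% of that stretch the energy is -39.6 kcal/mol, with C5-C3 at 1.55 Å (bond order 0.95), O1-C4 at 1.56 Å (0.89).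

The question of sequence is settled by following each new bond on its own along the whole stretch. For the carbon-carbon bond, C5-C3 is half changed at 40% of the stretch of the path in which the bonds change. For the oxygen-carbon bond, O1-C4 is half changed at 55% of that stretch. As for the sequence itself, along the path O1-C4 lags behind C5-C3.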